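`C[Si](C)(C)C[N:9]=[N+:1]=[N-:5].C[C:2]#[C:8]Br`

The ring of atoms in which the bonds change takes in N9, N1 and N5 of one molecule and C2 and C8 of the other, in the reaction `C[Si](C)(C)C[N:9]=[N+:1]=[N-:5].C[C:2]#[C:8]Br>>C[Si](C)(C)C[n:9]1[n:1][n:5][c:8](Br)[c:2]1C`. The step drawn here, read from left to right, is a 1,3-dipolar cycloaddition of an azide to an alkyne. The azide is trimethylsilylmethyl azide, a neutral molecule whose chain of three nitrogens is drawn with a positive formal charge on the central N1 and a negative formal charge on the terminal N5. N9, at the other end of the chain, carries the methylene group that links it to silicon. The alkyne is bromopropyne: its triple bond joins C2, which bears a methyl group, to C8, which bears the bromine. On the product side a single molecule stands, a triazole with no formal charge on any atom. Two bonds are new there: N9-C2, which joins the nitrogen bearing the methylene group to the carbon bearing the methyl group, and N5-C8, which joins the terminal nitrogen to the carbon holding the bromine. No bond between labelled atoms is gone outright. With the ring written in alternating bonds, N9-N1 drops to a single bond, and C2-C8 is a triple bond no longer. For both reaction energies the reactant side's energy is taken off the product side's: a difference between the separate, relaxed molecules of the two sides; a single level serves throughout, B3LYP-D3(BJ)/def2-SVP in the gas phase, for geometries and harmonic frequencies too; throughout this class two molecules become one; each species counts as an ideal gas at 1 atm, 298.15 K. A correction of +17.0 kcal/mol leads from this step's reaction energy of -79.4 kcal/mol in electronic energy to -62.4 kcal/mol in free energy. The entropy term alone comes to +13.8 kcal/mol: the product is one molecule where two moved and turned freely, and that motion is now vibration; the remaining +3.2 kcal/mol of the correction comes from zero-point energy and thermal enthalpy. Taking every class together, over 22,021 computed steps in which two molecules become one, none larger than 28 non-hydrogen atoms, the corrections centre on a median of +18.1 kcal/mol, with four in five between +16.1 kcal/mol and +19.7 kcal/mol; a step of an unknown class can go by this: add 18.1 kcal/mol to its electronic reaction energy, give or take 2.0 kcal/mol. The margin is too narrow for some kinds of joining, though, whose correction is only about 15 kcal/mol. Among 427 counted steps of this class the median correction is +18.3 kcal/mol; +16.9 kcal/mol to +19.8 kcal/mol holds four in five; this step lies inside that range. On a further step of the class the estimate of the reaction energy in free energy is its electronic reaction energy plus 18.3 kcal/mol, give or take 1.5 kcal/mol, as far as that range reaches from the median; a margin here is on the correction alone, not on the reaction energy's own accuracy. This step by the coarser rule: -61.3 kcal/mol, against -62.4 kcal/mol from the calculation, a gap of 1.1 kcal/mol, inside that rule's margin of 2.0 kcal/mol. By the class's median, -79.4 kcal/mol plus 18.3 kcal/mol, the estimate for this step is -61.1 kcal/mol: a gap of 1.3 kcal/mol to the computed -62.4 kcal/mol, inside the class's margin of 1.5 kcal/mol; of the two the rule by the count of molecules lands nearer.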